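Which groups sit on or next to the reacting atoms of `COC(=O)[N-:4]/[N+:7](C)=[N:3]/C.N#C[C:9](C#N)=[CH2:1]>>COC(=O)[N:4]1[N:7](C)[N:3](C)[C:9](C#N)(C#N)[CH2:1]1`?

The step drawn here, read from left to right, is a 1,3-dipolar cycloaddition of an azimine to an alkene.

What does the azimine `C/[N:3]=[N+:7](\C)[N-:4]C(=O)OC` bring? It is an open chain of three nitrogens. N4, at one end, bears the ester group and carries the formal negative charge. N7, in the middle, bears a methyl group and carries the formal positive charge, with a single bond to N4 as drawn. N3, at the other end, bears a methyl group and has a double bond to N7.

What does the alkene `[CH2:1]=[C:9](C#N)C#N` bring? Its two ends differ. C9 bears two cyano groups, and C1 is a methylene end with two hydrogens. The double bond C9-C1 joins them.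

Which atoms of the two molecules meet? N3-C9 forms, joining the methyl-bearing end of the chain to the carbon with the two cyano groups. N4-C1 forms, joining the ester-bearing end of the chain to the methylene end.

What becomes of the two double bonds? N3-N7 drops to a single bond, and C9-C1 drops to a single bond. Neither link is lost, and no bond of the drawing breaks.

What is new in the product `COC(=O)N1CC(C#N)(C#N)N(C)N1C`? It holds a five-membered ring of three nitrogens and two carbons, closed by the two new bonds. Both formal charges are gone, and each ring nitrogen now bears three single bonds.

Counted from the complex of the two partners: electronic energies, gas phase, geometries from B3LYP-D3(BJ)/def2-SVP throughout. From the separated molecules this step's barrier at B3LYP-D3(BJ)/def2-SVP reads -12.2 kcal/mol: the minus sign means that the saddle point lies below them; they first bind to a complex 15.0 kcal/mol below them, and from that complex the barriers here are counted. One caution: in a basis of this size each partner borrows the other's basis functions once the two are close, which lowers the complex and the transition state by a few kcal/mol against the separated molecules (basis-set superposition).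

This step's barrier reads 2.8 kcal/mol at B3LYP-D3(BJ)/def2-SVP and 4.9 kcal/mol at ωB97M-V/def2-TZVP, a move by +2.1 kcal/mol. In its class, 186 steps computed alike, the same change comes to +4.7 kcal/mol in the median and to between +2.8 kcal/mol and +6.3 kcal/mol in eight of ten: this step lies under the lower end of that span. What to allow for on a next step of this class computed alike: 1.9 kcal/mol around the barrier at B3LYP-D3(BJ)/def2-SVP with the class's median added, as in eight of ten or more of these steps. For this step the sum is 7.5 kcal/mol and the barrier at ωB97M-V/def2-TZVP 4.9 kcal/mol: 2.6 kcal/mol apart, outside the allowance; taken as it is, the barrier at B3LYP-D3(BJ)/def2-SVP misses that at ωB97M-V/def2-TZVP by 2.1 kcal/mol; this step is one of the 186 steps counted.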